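The bonds to be made and broken carry their atom labels in the drawn reaction, `C[S@:8](=[O:2])[CH2:4][CH2:6]CCl>>C[S:8][OH:2].ClC[CH:6]=[CH2:4]`. The step drawn here, read from left to right, is a sulfoxide syn elimination. The reactant `C[S@:8](=[O:2])[CH2:4][CH2:6]CCl` is a single open-chain molecule, a methyl sulfoxide whose sulfur atom S8 is drawn as a stereocentre. S8 bears three groups: an unlabelled methyl group, the oxygen O2 and the methylene carbon C4. C4 opens a three-carbon chain; it is joined to S8 and to C6, and it carries two hydrogens. C6 is also a methylene carbon. One of its two hydrogens is named H6, and its remaining substituent is the chloromethyl group at the end of the chain. The reacting atoms are therefore five: S8, O2, C4, C6 and H6. The methyl group on sulfur and the chloromethyl group stand outside this set and appear unchanged on the product side. Five bonds change among the five named atoms. H6-C6 breaks and H6-O2 forms, so the hydrogen taken from C6 ends on the oxygen of the sulfoxide. C4-S8 breaks, which separates the sulfur from the carbon chain. C6-C4 rises to a double bond, and S8-O2 drops to a single bond. One molecule thus gives two. The sulfur-containing product `C[S:8][OH:2]` is methanesulfenic acid: O2 now bears the former H6, and S8 is no longer a stereocentre, with only O2 and the methyl group as its substituents. The carbon product `[CH2:4]=[CH:6]CCl` is allyl chloride: C4 is now a terminal methylene end, and C6 bears one hydrogen and the chloromethyl group.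

Counted from the reactant at its lowest located minimum; in this class one molecule passes through the saddle point; all at B3LYP-D3(BJ)/def2-SVP, geometries and harmonic frequencies too, as an ideal gas at 298.15 K and 1 atm. From electronic to Gibbs free energy a barrier adds three changes: zero-point energy, thermal enthalpy, and entropy times minus the temperature. 24.4 kcal/mol in electronic energy, 20.3 kcal/mol in free energy: a correction of -4.1 kcal/mol. Four in five of 66 counted reactions of the class show a correction from -4.8 kcal/mol to -3.1 kcal/mol, median -4.0 kcal/mol; here it lies inside that range. What to try on a further reaction of the class: take off 4.0 kcal/mol, allow a margin of 0.9 kcal/mol; at least four cases in five stayed inside that. Here: 24.4 kcal/mol less 4.0 kcal/mol leaves 20.4 kcal/mol, against 20.3 kcal/mol computed: 0.1 kcal/mol apart, inside the margin.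

How often such an estimate holds was counted on some computed cases of the class; for further cases it may hold less often.

With the geometries unchanged, a better level, ωB97M-V/def2-TZVP, gives this step an electronic barrier of 35.8 kcal/mol.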